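The ring of four reacting atoms in which the bonds change stands at the saddle point of this reaction: `C[CH:6]=O.C/[N:4]=[CH:1]/C>>C[NH:4][C@H:1](C)[C:6](C)=O`. A carbon-carbon bond forms, a hydrogen-nitrogen bond forms, a carbon-hydrogen bond breaks and a carbon-nitrogen double bond becomes a single bond: this step and the other members of its class, steps that start from two molecules, taken from a public data set and computed anew, share this pattern of bonds. Membership goes by the changing bonds and by which of them share an atom, not by what else the molecules bear; the largest member has 10 non-hydrogen atoms.

Which atoms stand in that ring? They are C1, N4, H6 and C6, in that order around it.

What are the two molecules? One is acetaldehyde, whose carbonyl carbon C6 bears a methyl group, the oxygen and the hydrogen H6. The other is an imine: C1 is double-bonded to N4, C1 bears a methyl group and a hydrogen, and N4 bears a methyl group.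

Which bonds change between these named atoms? At C6, the C6-H6 bond breaks and a new C1-C6 bond forms. At N4, a new N4-H6 bond forms and C1-N4 drops to a single bond.

What is new in the product? It is an amino ketone: C6 is now a ketone carbon bonded to C1, N4 is an amine nitrogen bearing the former H6, and C1 is a stereocentre, drawn as one enantiomer, bonded to both C6 and N4.

B3LYP-D3(BJ)/def2-SVP, gas phase, for energies, geometries and harmonic frequencies alike; in this class two molecules meet at the saddle point, and both barriers count from the separated molecules. The zero-point energy is the vibrational energy left at absolute zero; the saddle point's share less the starting point's is added to the electronic barrier. This step's barrier: 67.1 kcal/mol in electronic energy, 67.3 kcal/mol with zero-point energy; the correction is +0.2 kcal/mol. 75 steps of the class are counted: their median correction is -1.8 kcal/mol, and four of five run from -2.5 kcal/mol to -0.5 kcal/mol; this step's correction lies over that range. With only the electronic barrier of a further step in hand: take off 1.8 kcal/mol, keep 1.3 kcal/mol as margin; at least four of five counted steps lay inside. The rule's answer for this step is 65.3 kcal/mol, the calculated barrier 67.3 kcal/mol; they part by 2.0 kcal/mol: outside the margin.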